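What has to be known before any energy is which group sits on which reacting atom. The step as drawn is `[CH2:3]=[S+:5][O-:2].C[C:7]#[C:6]c1ncco1>>C[C:7]1=[C:6](c2ncco2)[CH2:3][S:5][O:2]1`. On the right-hand partner, the methyl group sits on C7 and the oxazole ring on C6, and these two carbons share a triple bond. On the left-hand partner, C3 is a methylene end joined to S5 by a double bond, and S5 bears the formal positive charge while O2 bears the negative one. C3-C6 forms and O2-C7 forms, C3-S5 drops to a single bond, C6-C7 drops to a double bond, and the drawn product is a five-membered ring of C3, S5, O2, C7 and C6.

The step drawn here, read from left to right, is a 1,3-dipolar cycloaddition of a sulfine (a thiocarbonyl oxide) to an alkyne.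

How high should the climb be from the structures alone? The forecaster assumed one concerted transition state. It reasoned that the weak carbon-sulfur pi bond should keep the barrier down. It thought alkynes stiffer partners than alkenes. And how far down should the product lie? The forecaster reasoned that two sigma bonds would replace two pi bonds. It expected the new carbon-carbon bond to be strong and the new double bond to stay conjugated with the oxazole.

Those expectations need numbers, and a number needs a convention. What follows is electronic energy at ωB97M-V/def2-TZVP on geometries from B3LYP-D3(BJ)/def2-SVP in the gas phase wherever nothing else is named, with each barrier counted from the complex of the two partners. For this saddle point the calculation finds a barrier of 24.3 kcal/mol in electronic energy above the complex of the two partners at ωB97M-V/def2-TZVP//B3LYP-D3(BJ)/def2-SVP in the gas phase. The blind forecast of 19.0 kcal/mol for the barrier in electronic energy above the complex of the two partners at ωB97M-V/def2-TZVP//B3LYP-D3(BJ)/def2-SVP in the gas phase was 5.3 kcal/mol too low.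

Is the bare electronic figure the one to quote? The next kind of energy brings a barrier of 24.7 kcal/mol in electronic energy with zero-point energy above the complex of the two partners at ωB97M-V/def2-TZVP//B3LYP-D3(BJ)/def2-SVP in the gas phase. The enthalpy of activation is the difference in enthalpy between the saddle point and the starting minimum, before any entropy term is charged. The saddle point then stands at a barrier of 23.6 kcal/mol in enthalpy above the complex of the two partners at ωB97M-V/def2-TZVP//B3LYP-D3(BJ)/def2-SVP in the gas phase. Free energy is the next question, and the harmonic treatment yields a barrier of 27.7 kcal/mol in free energy (harmonic, 1 atm) above the complex of the two partners at ωB97M-V/def2-TZVP//B3LYP-D3(BJ)/def2-SVP in the gas phase. What does the treatment of the low modes do? It leads to a barrier of 26.5 kcal/mol in free energy (low modes after Grimme, 1 atm) above the complex of the two partners at ωB97M-V/def2-TZVP//B3LYP-D3(BJ)/def2-SVP in the gas phase. The standard state comes last, with a barrier of 27.7 kcal/mol in free energy (harmonic, 1 M) above the complex of the two partners at ωB97M-V/def2-TZVP//B3LYP-D3(BJ)/def2-SVP in the gas phase and a barrier of 26.5 kcal/mol in free energy (low modes after Grimme, 1 M) above the complex of the two partners at ωB97M-V/def2-TZVP//B3LYP-D3(BJ)/def2-SVP in the gas phase.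

What do other levels say on the same geometries? The barrier in electronic energy above the complex of the two partners in the gas phase, always with the saddle point and the minima on both sides as optimised at B3LYP-D3(BJ)/def2-SVP, comes to 18.2 kcal/mol at B3LYP-D3(BJ)/def2-SVP, 17.2 kcal/mol at B3LYP-D3(BJ)/6-31G(d), 17.1 kcal/mol at PBE0-D3(BJ)/def2-SVP, 21.3 kcal/mol at PBE0-D3(BJ)/def2-TZVP and 24.3 kcal/mol at ωB97M-V/def2-TZVP. Set against the geometry's own level, in electronic energy in the gas phase, the change from B3LYP-D3(BJ)/def2-SVP to PBE0-D3(BJ)/def2-SVP//B3LYP-D3(BJ)/def2-SVP lowers the barrier, counted from the complex of the two partners, by 1.1 kcal/mol. On the other basis set, in electronic energy in the gas phase, the change from B3LYP-D3(BJ)/def2-SVP to PBE0-D3(BJ)/def2-TZVP//B3LYP-D3(BJ)/def2-SVP raises the barrier, counted from the complex of the two partners, by 3.1 kcal/mol.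

What of a surrounding continuum? Going from the gas phase to a conductor-like polarizable continuum model of acetonitrile at B3LYP-D3(BJ)/def2-SVP, in electronic energy, moves the barrier, counted from the complex of the two partners, by 0.8 kcal/mol, which counts as about the same, and going from the gas phase to the SMD (solvation model based on density) continuum model of acetonitrile at B3LYP-D3(BJ)/def2-SVP, in electronic energy, moves the barrier, counted from the complex of the two partners, by 0.2 kcal/mol, which counts as about the same. For the remaining pair of models, going from the gas phase to a conductor-like polarizable continuum model of toluene at B3LYP-D3(BJ)/def2-SVP, in electronic energy, moves the barrier, counted from the complex of the two partners, by 0.4 kcal/mol, which counts as about the same, and going from the gas phase to the SMD (solvation model based on density) continuum model of toluene at B3LYP-D3(BJ)/def2-SVP, in electronic energy, moves the barrier, counted from the complex of the two partners, by 0.6 kcal/mol, which counts as about the same.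

Where does the step lead? The calculation reports a reaction energy in electronic energy between the minima at the two ends of the path at B3LYP-D3(BJ)/def2-SVP in the gas phase that comes to -60.7 kcal/mol. The path shows a reaction energy in electronic energy between the minima at the two ends of the path at ωB97M-V/def2-TZVP//B3LYP-D3(BJ)/def2-SVP in the gas phase that comes to -51.4 kcal/mol. The blind forecast of -28.0 kcal/mol for the reaction energy in electronic energy between the minima at the two ends of the path at ωB97M-V/def2-TZVP//B3LYP-D3(BJ)/def2-SVP in the gas phase was 23.4 kcal/mol too high.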